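`[H]/[N:3]=[CH:2]/[N:7]=[C:9](N)N`

The bonds to be made and broken in this step lie among four labelled atoms, N3, C2, N7 and C9, in the reaction `[H]/[N:3]=[CH:2]/[N:7]=[C:9](N)N>>N[C:9]1(N)[N:7]=[CH:2][NH:3]1`. By its class are meant the steps of two public data sets, computed anew, that share its pattern of bonds formed, broken and changed in order between the same elements. The reactant is an open chain of alternating nitrogen and carbon atoms, and it holds no ring. N3 stands at one end of the labelled chain and carries one hydrogen atom. A double bond joins N3 to C2, which carries one hydrogen atom as well. A single bond joins C2 to N7, and N7 carries no hydrogen atom. A double bond joins N7 to C9, the other end of the labelled chain. C9 also carries two amino groups, which bear no labels of their own and remain on C9 through the step. Neither molecule carries a formal charge, and one molecule gives one molecule, with the same atoms on both sides. The two ends of the chain, N3 and C9, share no bond in the reactant. The new bond is C9-N3, which forms between those two ends. No bond breaks outright. C2-N3 drops to a single bond. C9-N7 drops to a single bond as well. C2-N7 rises to a double bond. The hydrogen atom on N3 stays on N3, and the one on C2 stays on C2. At the saddle point the reacting atoms form a ring of four atoms. The product is new in its ring of four atoms, closed by C9-N3, where C9 now bears four nitrogen neighbours. Both barriers are electronic energies in the gas phase, counted from the minimum at the reactant end of the path, on geometries from B3LYP-D3(BJ)/def2-SVP. This step's barrier is 45.4 kcal/mol at B3LYP/def2-SVP and 45.4 kcal/mol at B3LYP-D3(BJ)/def2-SVP: it moves by 0.0 kcal/mol. Over 33 steps of the class, computed alike, that change has a median of -0.2 kcal/mol; its middle eight tenths run from -0.5 kcal/mol to +0.1 kcal/mol: this step lies inside that span. A small median move, -0.2 kcal/mol: what counts on a next step of this class computed alike is the allowance, 0.3 kcal/mol around the barrier at B3LYP/def2-SVP with the median added: it held in eight of ten or more of these steps. For this step the sum is 45.2 kcal/mol and the barrier at B3LYP-D3(BJ)/def2-SVP 45.4 kcal/mol: 0.2 kcal/mol apart, within the allowance; with nothing added the two barriers lie 0.0 kcal/mol apart; this step is one of the 33 steps counted.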